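Two bonds have to be made in `CC[CH:9]=[N+:3]=[N-:1].C1[CH:7]=[CH:5]1>>CC[C@H:9]1[N:3]=[N:1][C@@H:5]2C[C@H:7]12`, C9-C7 and N1-C5, and no bond has to be broken outright. The step drawn here, read from left to right, is a 1,3-dipolar cycloaddition of a diazo compound to an alkene. The diazo compound `CC[CH:9]=[N+:3]=[N-:1]` supplies an unbranched chain of three reacting atoms, C9, N3 and N1. C9 is the carbon end of that chain: it bears an ethyl group and one hydrogen and is drawn with a double bond to N3. N3 is the central nitrogen and carries a formal positive charge; it is drawn with a second double bond to N1, the terminal nitrogen, which carries a formal negative charge. The alkene `[CH:5]1=[CH:7]C1` is cyclopropene, a ring of three carbons. C7 and C5 are its two alkene carbons, each bearing one hydrogen, and the third ring atom is an unlabelled methylene carbon joined to both. Neither C7 nor C5 bears any substituent. C9-N3 drops to a single bond, and C7-C5 drops to a single bond. N3-N1 is drawn as a double bond in the diazo compound and as a double bond in the product, where both formal charges are gone. The product `CC[C@H:9]1[N:3]=[N:1][C@@H:5]2C[C@H:7]12` has a new five-membered ring of C9, N3, N1, C5 and C7, fused along C5-C7 to the three-membered ring, which keeps its methylene carbon. C9 now bears the ethyl group, one hydrogen, N3 and C7; C5 and C7 each keep one hydrogen, and the drawing fixes the configuration at all three carbons. Both barriers count from the separated molecules, at B3LYP-D3(BJ)/def2-SVP in the gas phase, with geometries and harmonic frequencies of that level; in this class two molecules meet at the saddle point. Zero-point energy is what a molecule's vibrations keep at absolute zero; a barrier takes in its change from starting point to saddle point. This reaction's barrier: 4.3 kcal/mol in electronic energy, 5.7 kcal/mol with zero-point energy; the correction is +1.4 kcal/mol. In the 641 reactions counted for this class the median correction is +1.6 kcal/mol, four in five from +1.2 kcal/mol to +2.0 kcal/mol. A margin of 0.4 kcal/mol around the electronic barrier plus 1.6 kcal/mol took in at least four in five of these reactions: keep it for a further reaction. Here: 4.3 kcal/mol plus 1.6 kcal/mol makes 5.9 kcal/mol, against 5.7 kcal/mol computed: 0.2 kcal/mol apart, inside the margin.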